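`C[N:8]=[N+:2]=[N-:5].C[C:4]#[C:6]c1ccc(Cl)cc1`

How do this azide and this alkyne become one ring, and where on the way does the top of the barrier stand?

Good question; let us begin with the ring of five reacting atoms: N8, N2 and N5 in one molecule, C4 and C6 in the other. The step as drawn is `C[N:8]=[N+:2]=[N-:5].C[C:4]#[C:6]c1ccc(Cl)cc1>>C[n:8]1[n:2][n:5][c:6](-c2ccc(Cl)cc2)[c:4]1C`. The step drawn here, read from left to right, is a 1,3-dipolar cycloaddition of an azide to an alkyne.

Read the left side atom by atom, using only what the drawing gives. In `C[N:8]=[N+:2]=[N-:5]`, N8 carries the methyl group, N2 is the central nitrogen with the formal plus charge, and N5 is the terminal nitrogen with the formal minus charge. In `C[C:4]#[C:6]c1ccc(Cl)cc1`, C4 carries a methyl group, C6 carries the chlorophenyl ring, and a triple bond joins these two carbons.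

Now read the right side. Two bonds form, N8-C4 and N5-C6. Walk round the new ring: N8, N2, N5, C6, C4, and back to N8. N2 still stands between N8 and N5, and C4 is still bonded to C6. The methyl groups stay on N8 and C4, and the chlorophenyl ring stays on C6.

Heights and places on the path lie outside the drawing, and for those we turn to the calculation. For the energies, read every energy as electronic energy at B3LYP-D3(BJ)/def2-SVP in the gas phase unless the sentence names something else, and every barrier as measured from the complex of the two partners. For the bonds, the bond orders are of Wiberg's kind, in the IAO basis.

With N8-C4 and N5-C6 in view, where does the transition state lie?

The transition state is reached at 29% of the stretch of the path in which the bonds change.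

How high does it stand?

The computed climb comes out as a barrier above the complex of the two partners, in electronic energy at B3LYP-D3(BJ)/def2-SVP in the gas phase that comes to 22.9 kcal/mol, and beside it stands a barrier above the complex of the two partners, in electronic energy at ωB97M-V/def2-TZVP//B3LYP-D3(BJ)/def2-SVP in the gas phase that comes to 26.6 kcal/mol.

How far have the two new bonds come at the transition state?

At the transition state the two forming bonds stand, on average, at 21% of their change in bond order; under 40% counts as early and over 60% as late, so it is early; the per cent of the stretch measures something else, the place on the way. The path runs in one stage.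

Now take N8-C4 and N5-C6 and read the length and the bond order of each. Once 51% of the stretch of the path in which the bonds change lies behind, the electronic energy at B3LYP-D3(BJ)/def2-SVP in the gas phase has come to 15.7 kcal/mol above the complex of the two partners; N8-C4 measures 1.98 Å (bond order 0.54), N5-C6 measures 1.95 Å (0.60).

Stay with the same two bonds, and look at them once more. Once 97% of that stretch lies behind, the energy has come to -46.0 kcal/mol; N8-C4 measures 1.46 Å (bond order 1.16), N5-C6 measures 1.43 Å (1.22). The path goes on beyond the point at 97% of that stretch: the energy there is still 20.8 kcal/mol above the minimum at the product end of the path. The step as a whole has a -66.8 kcal/mol reaction energy between the minima at the two ends of the path, in electronic energy at B3LYP-D3(BJ)/def2-SVP in the gas phase.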